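I start from the drawing: `Cl[C:12]1=[CH:11][CH2:4][CH2:3][CH:1]=[CH:5]1.C[C:13]#[C:6]C>>Cl[c:12]1[cH:11][cH:4][cH:3][cH:1][cH:5]1.C/[CH:13]=[CH:6]\C`.

On the left I see a six-membered ring. Chlorine sits on C12. C12 has C11 on one side and C5 on the other. C4 and C3 are neighbouring methylene carbons of the ring, and they hold the hydrogens that move. C4 is joined to C11 and carries H4. C3 is joined to C1 and carries H3. One carbon, C11, separates C12 from C4. Two carbons, C1 and C5, separate C12 from C3. The partner is an alkyne with one methyl group on C13 and one on C6.

As drawn, from left to right, this step is a transfer of two hydrogens from a cyclohexadiene to an alkyne, drawn as one step.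

I commit to the bookkeeping. H4 leaves C4 for C13. H3 leaves C3 for C6. Two bonds form, H4-C13 and H3-C6. Two break, H4-C4 and C3-H3. C13-C6 drops to a double bond. C4-C3 gains double-bond character.

That settles the atoms. The drawing gives me no height, so I turn to the calculation. The saddle point of this step and the minima on both sides were optimised at B3LYP-D3(BJ)/def2-SVP. Two further levels are single points on those geometries: M06-2X/def2-TZVP and ωB97X-D/6-311+G(d,p). How far does each of them shift the barrier? How high is the barrier at each level? And what is the reaction energy at each? Unless the sentence names something else, read every energy as electronic energy at B3LYP-D3(BJ)/def2-SVP in the gas phase and every barrier as measured from the separated molecules.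

I take the shifts before the heights, in the order just named. In electronic energy in the gas phase, the change from B3LYP-D3(BJ)/def2-SVP to M06-2X/def2-TZVP//B3LYP-D3(BJ)/def2-SVP raises the barrier, counted from the separated molecules, by 11.0 kcal/mol. Now the second single point. In electronic energy in the gas phase, the change from B3LYP-D3(BJ)/def2-SVP to ωB97X-D/6-311+G(d,p)//B3LYP-D3(BJ)/def2-SVP raises the barrier, counted from the separated molecules, by 7.9 kcal/mol.

Now the heights, in that same order. I write down a barrier that comes to 36.9 kcal/mol above the separated molecules, in electronic energy at M06-2X/def2-TZVP//B3LYP-D3(BJ)/def2-SVP in the gas phase. Beside it I write a barrier that comes to 33.8 kcal/mol above the separated molecules, in electronic energy at ωB97X-D/6-311+G(d,p)//B3LYP-D3(BJ)/def2-SVP in the gas phase. The reference for both shifts is a barrier that comes to 25.9 kcal/mol above the separated molecules, in electronic energy at B3LYP-D3(BJ)/def2-SVP in the gas phase.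

Last, the two sides of the drawing, again in that order. I note a reaction energy of -42.5 kcal/mol between the separate, relaxed molecules of the two sides, in electronic energy at M06-2X/def2-TZVP//B3LYP-D3(BJ)/def2-SVP in the gas phase. Then I note a reaction energy of -44.2 kcal/mol between the separate, relaxed molecules of the two sides, in electronic energy at ωB97X-D/6-311+G(d,p)//B3LYP-D3(BJ)/def2-SVP in the gas phase. For the reference I have a reaction energy of -47.5 kcal/mol between the separate, relaxed molecules of the two sides, in electronic energy at B3LYP-D3(BJ)/def2-SVP in the gas phase.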